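The question is which number deserves the name of barrier for the step `FC(F)(F)[C@H:4]([CH:2]=[CH2:7])[O:5][C:8](C(F)(F)F)=[NH:6]>>FC(F)(F)/[CH:4]=[CH:2]\[CH2:7][NH:6][C:8](C(F)(F)F)=[O:5]`. N6-C7 forms and O5-C4 breaks. In the same step C8-O5 rises to a double bond, C4-C2 rises to a double bond, N6-C8 drops to a single bond and C2-C7 drops to a single bond. C4 and C8 each carry a trifluoromethyl group. At the transition state, C4, C2, C7, N6, C8 and O5 form a ring of six atoms, a chair. The step drawn here, read from left to right, is a [3,3]-sigmatropic rearrangement of an allylic imidate to an amide (the Overman type).

Three questions are open. How high does the saddle point lie? How far does that height move from one kind of energy to the next? From which point on the path does the count begin?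

To answer them a convention is needed: unless something else is named, an energy here is an electronic energy at ωB97M-V/def2-TZVP on geometries from B3LYP-D3(BJ)/def2-SVP in the gas phase, and a barrier is counted from the reactant at its lowest located minimum. Starting from the bare electronic energy, the step has a barrier in electronic energy above the reactant at its lowest located minimum at ωB97M-V/def2-TZVP//B3LYP-D3(BJ)/def2-SVP in the gas phase that comes to 41.4 kcal/mol. The next kind brings in the vibrations, and the calculation arrives at a barrier in electronic energy with zero-point energy above the reactant at its lowest located minimum at ωB97M-V/def2-TZVP//B3LYP-D3(BJ)/def2-SVP in the gas phase that comes to 40.6 kcal/mol. Enthalpy comes after that: going from electronic energy to enthalpy at B3LYP-D3(BJ)/def2-SVP in the gas phase lowers the barrier, counted from the reactant at its lowest located minimum, by 1.4 kcal/mol. The free energy is the next kind, and for it the step has a barrier in free energy (harmonic, 1 atm) above the reactant at its lowest located minimum at ωB97M-V/def2-TZVP//B3LYP-D3(BJ)/def2-SVP in the gas phase that comes to 42.6 kcal/mol. Going from electronic energy to free energy (harmonic, 1 atm) at B3LYP-D3(BJ)/def2-SVP in the gas phase raises the barrier, counted from the reactant at its lowest located minimum, by 1.2 kcal/mol.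

The treatment of low modes after Grimme places the entropy of each vibration between that of a harmonic oscillator and that of a free rotor, the closer to the rotor the softer the vibration, while zero-point energy and enthalpy stay harmonic. With this treatment the step has a barrier in free energy (low modes after Grimme, 1 atm) above the reactant at its lowest located minimum at ωB97M-V/def2-TZVP//B3LYP-D3(BJ)/def2-SVP in the gas phase that comes to 41.7 kcal/mol. Going from electronic energy to free energy (low modes after Grimme, 1 atm) at B3LYP-D3(BJ)/def2-SVP in the gas phase moves the barrier, counted from the reactant at its lowest located minimum, by 0.3 kcal/mol, which counts as about the same.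

The standard state remains. Moved to the other standard state, the harmonic free energy gives a barrier in free energy (harmonic, 1 M) above the reactant at its lowest located minimum at ωB97M-V/def2-TZVP//B3LYP-D3(BJ)/def2-SVP in the gas phase that comes to 42.6 kcal/mol, and the treatment after Grimme gives a barrier in free energy (low modes after Grimme, 1 M) above the reactant at its lowest located minimum at ωB97M-V/def2-TZVP//B3LYP-D3(BJ)/def2-SVP in the gas phase that comes to 41.7 kcal/mol.

That leaves the starting point. The step has one reactant. Each barrier so far stands on the reactant at its lowest located minimum. The minimum at the reactant end of the path is a starting point of its own. Returning to the electronic energy, the step has a barrier in electronic energy above the minimum at the reactant end of the path at ωB97M-V/def2-TZVP//B3LYP-D3(BJ)/def2-SVP in the gas phase that comes to 35.2 kcal/mol.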